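The forecaster could see the structures, the bonds that change, the level and the medium, and it could see no number of the calculation. The step is `n1c([nH]nn1)Cc1n(c(n[c:5]1[Cl:8])CCCC)Cc1cc(ccc1)-c1nnn[nH]1.C[NH:2]C>>[c:5]1([NH+:2](C)C)c(n(Cc2cc(ccc2)-c2[nH]nnn2)c(CCCC)n1)Cc1[nH]nnn1.[Cl-:8]`. What happens here is an attack of a neutral amine at a heteroaryl carbon that bears chlorine. C5 is a ring carbon that bears Cl8, and N2 is the nitrogen of the dimethylamine. In the product N2 is bonded to C5, keeps its hydrogen and bears a formal positive charge, with chloride as the anion. C5-N2 forms and C5-Cl8 breaks.

The forecaster judged the imidazole ring a poor electrophile, with only mild activation from its pyridine-type nitrogen and the tetrazolylmethyl group. The forecaster reasoned that charge must separate in the gas phase, with no base to take the proton from N2. Disrupting the ring and creating that charge should set the barrier. The forecaster thought that contacts of the tetrazole hydrogen and the hydrogen on N2 with the departing chloride might soften it only in part. The forecaster expected C5-Cl8 to be stretched at the saddle point, since chloride departure should relieve the carbon. The forecaster expected C5-N2 to be largely formed but longer than a normal single bond, since the amine would have to push hard into an unactivated ring before the chloride could leave.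

The energies and structures are those of OrbMol v2 (a neural network potential). Barriers start from the complex of both partners, in gas-phase electronic energy. For the height of the step, the calculation arrives at a 39.1 kcal/mol barrier. The blind forecast of 42.0 kcal/mol for the barrier lies 2.9 kcal/mol over the calculated value. The energy balance of the step comes to a reaction energy of 0.1 kcal/mol from the first minimum to the last, the products lying together as an ion pair. Only one starting conformer and arrangement of the partners was followed.

Next is the electronic picture of the saddle point. GFN2-xTB provided the Wiberg bond orders and the charges. The two changing bonds carry a C5-N2 bond order of 0.50 in the transition state and a C5-Cl8 bond order of 0.69. The substrate has taken up electron density at the transition state, and the dimethylamine has given up electron density at the saddle point.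

The distances come last, with the nitrogen side taken up here. The bond to nitrogen comes out with C5-N2 measuring 1.79 Å at the transition state. The forecast of 1.68 Å for C5-N2 is 0.11 Å shorter than the calculated value. Next comes a C5-N2 distance of 1.46 Å in the path's last minimum. On the chlorine side, the optimised structures have C5-Cl8 at 1.71 Å at the reactant end of the path and a C5-Cl8 distance of 1.98 Å in the transition structure. The guess of 2.30 Å for C5-Cl8 is 0.32 Å longer than the calculated value. The potential approximates ωB97M-V with def2-TZVPD. A fit to DFT on similar steps lowered the energy of the saddle point by three tenths of a kcal/mol.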